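Let us begin with what is on the board: `O=[C:1]=[C:3](F)F.CC(C)C[C:6]#[C:4]C(F)(F)F>>CC(C)C[C:6]1=[C:4](C(F)(F)F)[C:1](=O)[C:3]1(F)F`. In the first molecule, C1 carries the oxygen and is double-bonded to C3, and C3 bears two fluorines. In the second molecule, C4 and C6 are joined by a triple bond; C4 bears the trifluoromethyl group and C6 bears the isobutyl group. Partner A is `O=[C:1]=[C:3](F)F`, which bears C1 and C3, and partner B is `CC(C)C[C:6]#[C:4]C(F)(F)F`, which bears C4 and C6. The step drawn here, read from left to right, is a [2+2] cycloaddition of a ketene with an alkyne to a cyclobutenone.

The product is drawn with a four-membered ring. Two bonds form, C3-C6 and C1-C4, while C3-C1 drops to a single bond and C4-C6 drops to a double bond. The oxygen stays on C1 throughout. That leaves us with several open questions. Do the two new bonds grow at one pace, or does one of them come further by the saddle point? Where does that saddle point lie between the two ends? Does one partner give electrons to the other? What does it cost to bend each partner into shape?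

We need one convention for the bonds: charges are IAO charges and bond orders are Wiberg bond orders in the IAO basis, at B3LYP-D3(BJ)/def2-SVP. Take the geometry next. The optimised saddle point has lengths of 2.86 Å for C3-C6 and 2.01 Å for C1-C4 at the transition state. At the other end of the path we find C3-C6 measuring 1.53 Å at the product end of the path, with C1-C4 measuring 1.50 Å.

How far has each bond come? The same structure has C3-C6 with a bond order of 0.07 at the transition state, beside C1-C4 with a bond order of 0.31. The two drawn multiple bonds belong on the board as well, with C3-C1 with a bond order of 1.49 and C4-C6 with a bond order of 2.44. Measured against the whole change, C3-C6 has covered 8% of the way to its product bond order, while C1-C4 has covered 30% of the way to its product bond order. On average the two forming bonds stand at 19% of their change in bond order, and the transition state is early. What of the sequence along the path? Along the path C1-C4 changes before C3-C6, and the path runs in two stages through a single transition state, with no minimum between them.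

Now the electrons. Which pair of frontier orbitals do we look at? The gap from the HOMO of partner B to the LUMO of partner A at B3LYP-D3(BJ)/def2-SVP, 5.3 eV, is smaller than the gap from the HOMO of partner A to the LUMO of partner B at B3LYP-D3(BJ)/def2-SVP, 6.6 eV. We can also follow single atoms along the path. On partner B, we set 0.04 e on C6 at the reactant end of the path beside 0.11 e on C6 at the transition state. On partner A, we set 0.33 e on C1 at the reactant end of the path beside 0.27 e on C1 at the transition state.

Then we turn to energies. The setting, unless another is named: electronic energy, ωB97X-D/def2-TZVP//B3LYP-D3(BJ)/def2-SVP, the gas phase, with a barrier measured from the separated molecules. What does the bending cost each partner? The electronic distortion energy of partner A at B3LYP-D3(BJ)/def2-SVP in the gas phase, 12.0 kcal/mol, is larger than that of partner B, 3.7 kcal/mol. On the other side of the ledger stands an electronic interaction energy of -13.8 kcal/mol between the two distorted partners at the transition state at B3LYP-D3(BJ)/def2-SVP in the gas phase.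

How high is the climb from the separated molecules? The calculation gives an 8.8 kcal/mol barrier at ωB97X-D/def2-TZVP//B3LYP-D3(BJ)/def2-SVP in the gas phase, in electronic energy, above the separated molecules. And where does the step end? At the far side of the path we arrive at a reaction energy of -74.6 kcal/mol at ωB97X-D/def2-TZVP//B3LYP-D3(BJ)/def2-SVP in the gas phase, in electronic energy, between the separate, relaxed molecules of the two sides.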